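`c1ccc(CCCc2nn[c:4]([CH:1]3[CH2:3][CH2:5][O:6][CH2:2][CH2:7]3)o2)cc1`

From the phenyl ring at the end of the drawing, a propyl chain runs to an oxadiazole ring, whose carbon C4 is bonded to C1 of a saturated ring. That ring, C3-C5-O6-C2-C7-C1, is the moving part, with O6 standing opposite C1. What happens here is a tetrahydropyran ring moving out of its chair. The chair is the one in which C4 on C1 is axial. A chair with an axial group need not be the lower of the ring's two chairs. A chair stands at the start and a twist-boat at the end. The source of both energies and geometries is OrbMol v2, a neural network potential.

The forecaster began from the crest the ring had to cross, a half-chair-like arrangement in which several torsions were forced towards eclipsing, and took cyclohexane as the parent for its height and for that of the twist-boat. Replacing a methylene with O6 was judged to change little: the carbon-oxygen bonds were shorter, but oxygen carried no hydrogens and eased the torsional cost, leaving the barrier slightly under the parent's and the twist-boat about as high. The key point, in this view, was that the start was the less favoured chair, with the flat oxadiazole carbon C4 axial at C1 and suffering gauche contacts and close approaches to axial hydrogens. This group was slim and could turn its plane, so the penalty was put as modest, and O6, opposite C1, offered no direct relief. As the start was already raised and the twist-boat could give the substituent a roomier, nearly equatorial-like position, both crest and end point were expected to come down relative to the start. The barrier was accordingly placed a little below the parent value. The phenylpropyl tail was treated as a remote spectator, provided it did not refold during the scan.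

The measure is gas-phase electronic energy, from the starting minimum, unless said otherwise. The step carries a barrier of 10.6 kcal/mol in electronic energy, with 10.2 kcal/mol as the free energy of activation at 298 K (Grimme's treatment of low modes) beside it. The path began from a single initial conformer. The guess of 9.5 kcal/mol for the barrier in electronic energy proved 1.1 kcal/mol too low. The end lies 5.4 kcal/mol above the start in electronic energy. In free energy at 298 K, end minus start is 5.3 kcal/mol. The guess of 4.5 kcal/mol for end minus start in electronic energy ended up 0.9 kcal/mol too low. The twist-boat then faces 5.2 kcal/mol in electronic energy for the reverse step. The ring's puckering amplitude reads 0.56 Å in the transition structure, against 0.56 Å in the chair and 0.78 Å in the twist-boat. The potential imitates ωB97M-V in def2-TZVPD. C1 keeps its bond to C4 along the whole path. The step ends short of the inverted chair, which was not computed.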